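`[c:8]1(scc[c:4]1C)[C:5]([NH:2][c:6]1c([C@@H](CC(C)C)C)sc[cH:1]1)=[O:3]` Start at the branched tail, an isobutyl group hanging from a stereocentre that also carries a methyl. That stereocentre sits on a thiophene, on the ring carbon beside sulfur. The next ring carbon is C6, flanked on its other side by C1, which bears a ring hydrogen. C6 carries N2, and N2 holds H2 and the carbonyl carbon C5. C5 bears O3 and joins C8 of another thiophene, where C8 lies beside sulfur and its neighbour C4 carries a methyl. The moving part is the bond C5-N2. What happens here is a rotation around the bond from carbon to nitrogen of an N-aryl amide. Every bond in the drawing survives the turn, and the same drawing serves both ends. A neural network potential named OrbMol v2 provided the energies and structures.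

The forecaster began from the drawing, noting that H2 sat on the same side as O3, which left C6 opposite the oxygen, the less favoured arrangement of a secondary amide, and judged that the end point, with C6 beside O3, was the usual form and ought to lie lower. Since the barrier was counted from the higher minimum, it was taken to be smaller than the barrier for leaving the preferred form. Turning about C5-N2 was seen to break the overlap of the nitrogen lone pair with the carbonyl, a costly step in a simple secondary amide, and several features were thought to cut that cost here. The thiophene on nitrogen could take up the lone pair, which diluted the amide resonance from the outset, while the electron-rich thiophene on the acyl carbon donated into the carbonyl and competed with nitrogen. The methyl beside C8 and the branched chain beside C6 were held to crowd the starting form, forcing the rings out of the amide plane, and that strain was thought to raise the start and ease in part at the saddle point. A contact between sulfur and oxygen was given a slight stabilising role at the start and little influence on the barrier. At the saddle point the forecaster pictured nitrogen going pyramidal and C5-N2 losing its partial double-bond character, stretching toward a single bond.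

The calculation then took the molecule through the turn. The potential was built to copy ωB97M-V with def2-TZVPD. H2 and C6 trade places: H2 is on the side of O3 before the turn, C6 after the turn. The dihedral angle O3-C5-N2-H2 is about 0° before the turn, 69° at the saddle point and about -175° after the turn. At the saddle point the torsion O3-C5-N2-C6 comes to -59°; it is about -160° before the turn and about 0° after the turn. At the saddle point C5-N2 stands at 1.45 Å; it is 1.38 Å before the turn and 1.37 Å after the turn. For the axis at the saddle point the guess came to 1.43 Å, 0.02 Å too short. The total of the bond angles around N2 goes from 357° before the turn to about 335° at the saddle point and to 360° after the turn. At the transition state both groups on N2 lean toward O3, one on each face of the carbonyl plane.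

The rings join in. N2-C6 turns as well on the way. The twist about N2-C6 (zero when flat) goes from about 50° before the turn to about 25° in the transition state and to about 40° after the turn. At the saddle point the tilt about C8-C5, counted from flat, comes to about 0°; it is about 20° before the turn and about 15° after the turn. C5-C8 is 1.48 Å before the turn, 1.46 Å in the transition structure and 1.48 Å after the turn.

That leaves the energy. Gas-phase electronic energy is meant, counted from the first minimum. The turn meets an 11.6 kcal/mol barrier. The path started from a single initial conformer. On the barrier the forecaster offered 14.0 kcal/mol, which is 2.4 kcal/mol too high. The end minus the start is -0.4 kcal/mol, too little to call one the lower. Just one of the two paths over the top was calculated.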